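I start where the forecaster started. The forecaster thought of a ring closure in which a single new sigma bond would carry the whole event. I look at the open chain, `C1CC([C:5](/[CH:9]=[CH:8]\[CH:6]=[CH2:4])=[O:2])C1`. O2 is double-bonded to C5. C5 bears the cyclobutyl group and is joined to C9. Then the chain runs on through C8 and C6 to the terminal methylene C4. The product is `C1CC([C:5]2=[CH:9][CH:8]=[CH:6][CH2:4][O:2]2)C1`. Its new ring has six members, one of them oxygen. So C4-O2 forms. C4-C6 drops to a single bond, and C6-C8 rises to a double bond. C8-C9 drops to a single bond, and C9-C5 rises to a double bond. C5-O2 drops to a single bond. The cyclobutyl ring is drawn the same on both sides.

Now the forecast, briefly. The forecaster reasoned that the double bond between C8 and C9 already had the cis arrangement, so no isomerisation would be needed. It thought the main cost would be twisting the chain and giving up the conjugation of the carbonyl group with the diene. The forecaster judged the cyclobutyl group a bystander that should help mildly. The forecaster argued that the chain carbons carried nothing that would polarise the closure, so the reorganisation should be fairly even around the ring. It reasoned that the closure should come out close to thermoneutral, so the saddle point was expected to lie midway along the path. The forming bond was expected to be still long there. The barrier was expected to be moderate, because the forecaster thought the oxygen lone pair would engage readily and the carbonyl pi bond would be given up easily.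

I commit to that and turn to the calculation. The new bond is my opening question. How long is it at the saddle point? The optimised structure has C4-O2 at 1.97 Å at the transition state. On that distance, the forecast of 2.05 Å for C4-O2 came out 0.08 Å too long, which counts as a hit. For scale, the closed ring ends with C4-O2 at 1.43 Å at the product end of the path.

Next, the energy. One convention to fix: what follows is electronic energy at ωB97M-V/def2-TZVP on geometries from B3LYP-D3(BJ)/def2-SVP in the gas phase wherever nothing else is named, with each barrier counted from the reactant at its lowest located minimum. The climb comes out as a barrier of 22.0 kcal/mol in electronic energy above the reactant at its lowest located minimum at ωB97M-V/def2-TZVP//B3LYP-D3(BJ)/def2-SVP in the gas phase. The blind forecast of 24.0 kcal/mol for the barrier in electronic energy above the reactant at its lowest located minimum at ωB97M-V/def2-TZVP//B3LYP-D3(BJ)/def2-SVP in the gas phase came out 2.0 kcal/mol too high, which counts as a hit. I also note a reaction energy in electronic energy between the separate, relaxed molecules of the two sides at ωB97M-V/def2-TZVP//B3LYP-D3(BJ)/def2-SVP in the gas phase that comes to -2.3 kcal/mol. As for the course of the path, the path runs in one stage.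

Then the bonding at the top. Another convention: charges are IAO charges and bond orders are Wiberg bond orders in the IAO basis, at B3LYP-D3(BJ)/def2-SVP. The calculation finds C4-O2 with a bond order of 0.39 at the transition state. Around the chain I read C4-C6 with a bond order of 1.43, C6-C8 with a bond order of 1.41 and C8-C9 with a bond order of 1.43. At the carbonyl end stand C9-C5 with a bond order of 1.27 and C5-O2 with a bond order of 1.51.

A look at the two atoms that join. The methylene carbon starts as C4 with a charge of -0.24 e at the reactant end of the path and arrives as C4 with a charge of -0.10 e at the transition state. The oxygen starts as O2 with a charge of -0.42 e at the reactant end of the path and arrives as O2 with a charge of -0.39 e at the transition state.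

One question remains. How far along is the new bond at the top? In bond-order terms, C4-O2 has made 38% of its change in bond order. Regarding the place of the saddle point on the path, the blind forecast that the transition state would be central does not hold: the transition state is early.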